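`Fc1ccccc1[C:3]#[N+:5][S-:1].C[C:6]#[C:2]CO>>C[c:6]1[c:3](-c2ccccc2F)[n:5][s:1][c:2]1CO`

`Fc1ccccc1[C:3]#[N+:5][S-:1].C[C:6]#[C:2]C(F)(F)F>>C[c:6]1[c:3](-c2ccccc2F)[n:5][s:1][c:2]1C(F)(F)F`

One class holds both reactions shown: taken from left to right as drawn, either one is a 1,3-dipolar cycloaddition of a nitrile sulfide to an alkyne.

Same in both: the nitrile sulfide on the left-hand side, with its ortho-fluorophenyl group on C3, C3 triply bonded to N5, the formal plus charge on N5, and the formal minus charge on the terminal S1. Same too: the alkyne partner's methyl group on C6 and its C6-C2 triple bond. The left-hand side of each reaction is two separate molecules. The right-hand side of each is one molecule with a five-membered ring of three carbons, one nitrogen and one sulfur. Going round that ring by the labels: C6, C3, N5, S1, C2, and back to C6. Two bonds form, the same two in the hydroxymethyl member and the trifluoromethyl member: C3-C6 forms between the nitrile carbon and the methyl-bearing alkyne carbon, and S1-C2 forms between the sulfur and the other alkyne carbon. Lost on the right-hand side: the triple bonds C3-N5 and C6-C2, both of them now ring bonds, and the two formal charges. One group is changed, and it stands on C2: a hydroxymethyl group in the hydroxymethyl member, a trifluoromethyl group in the trifluoromethyl member. That group sits directly on an atom whose bonds change, on each side: on the left on an alkyne carbon, on the right on a ring carbon bonded to S1.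

Only the kind of energy changes; level and medium stay B3LYP-D3(BJ)/def2-SVP and the gas phase; reaction energies are ranked with their signs, the more negative being the lower, and not ranked at 1.0 kcal/mol or less apart; reactants and products keep the structures optimised at B3LYP-D3(BJ)/def2-SVP, where their harmonic frequencies are computed as well; a reaction energy is, for both members, the difference between the separate, relaxed molecules of the two sides, left-hand side subtracted from right-hand side; each free energy is that of ideal gases at 1 atm and 298.15 K; where two molecules become one, the free motion of two is traded for vibration in one, and the entropy so lost puts the reaction energy in free energy above the electronic one.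

For the reaction energy in electronic energy the calculation returns -77.9 kcal/mol for the hydroxymethyl member and -78.9 kcal/mol for the trifluoromethyl member; with a difference of 1.0 kcal/mol no lower member is named.

The reaction energies in free energy are -58.0 kcal/mol (the hydroxymethyl member) and -60.9 kcal/mol (the trifluoromethyl member); the trifluoromethyl member's reaction energy is the lower of the two, by 2.9 kcal/mol.

The difference, the trifluoromethyl member's reaction energy less the hydroxymethyl member's, is what a formal exchange would cost or give: the trifluoromethyl member's reaction forwards together with the hydroxymethyl member's backwards.

Between electronic energy and free energy the shifts in reaction energy are +19.9 kcal/mol for the hydroxymethyl member, +18.0 kcal/mol for the trifluoromethyl member; with its sign, the difference is -1.0 kcal/mol before and -2.9 kcal/mol after the change, 1.9 kcal/mol apart.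

In this class, where 363 pairs of 281 reactions are counted, this change of the kind of energy shifts a reaction energy by 16.9 kcal/mol and the difference within a pair by 0.3 kcal/mol, median sizes; in eight pairs out of ten the difference changes by at most 0.8 kcal/mol; ranking is possible in electronic energy for 186 pairs: in free energy the ranking comes out the same in 170, opposite in none, too close to call in 16; this pair was itself counted.

For a pair of the class that was not counted, no correction is applied: the difference in electronic energy is taken over in free energy, and eight times out of ten that misses by 0.8 kcal/mol or less; in 170 of the 186 ranked pairs the lower member stays the same; the 0.3 kcal/mol of a difference compares with 16.9 kcal/mol for a reaction energy on its own: at least double; the 0.8 kcal/mol reflects how the differences scatter, not how accurate the harmonic treatment is.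

In this pair the difference changes by 1.9 kcal/mol, outside the rule's 0.8 kcal/mol; no ranking can be given in electronic energy; in free energy the trifluoromethyl member is the lower.

How often such an estimate holds was counted on some computed cases of the class; for further cases it may hold less often.

With the geometries unchanged, a better level, ωB97M-V/def2-TZVP, gives electronic reaction energies of -84.9 kcal/mol for the hydroxymethyl member and -86.9 kcal/mol for the trifluoromethyl member. By those values the trifluoromethyl member has the lower reaction energy.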